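Which number is the barrier of this step, when one saddle point can be quoted in so many ways?

Take the drawing as it stands: `CC[C:7](=[O:6])[CH:9]=[C:8]=[O:2].CS(=O)(=O)/[N:5]=[CH:1]/C>>CC[C:7]1=[CH:9][C:8](=[O:2])[N:5](S(C)(=O)=O)[C@@H:1](C)[O:6]1`. C7 carries an ethyl group and the carbonyl oxygen O6, and C9 links it to the ketene carbon C8, which carries O2. In the other partner, N5 carries a methylsulfonyl group and C1 carries a methyl group. The new bonds are O6-C1 and C8-N5. C7-C9 rises to a double bond, while O6-C7, C9-C8 and C1-N5 each drop to a single bond. The product as drawn holds a six-membered ring.

As drawn, from left to right, this step is a [4+2] cycloaddition of an alpha-oxoketene with an imine to a 2,3-dihydro-1,3-oxazin-4-one.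

Before any calculation, what could one say from these structures? The forecaster reasoned that the ketene carbon C8 would be strongly electrophilic and that the sulfonyl group would make C1 more electrophilic. The forecaster expected a low barrier in electronic energy from the separated molecules. The forecaster argued that a ketene double bond and an imine double bond would be traded for two strong single bonds, an amide carbonyl and an enol ether. That trade should make the step strongly downhill.

Now let us fix what we are counting. What follows is electronic energy at ωB97M-V/def2-TZVP on geometries from B3LYP-D3(BJ)/def2-SVP in the gas phase wherever nothing else is named, with each barrier counted from the separated molecules. On that footing the step has a 4.1 kcal/mol barrier in electronic energy above the separated molecules at ωB97M-V/def2-TZVP//B3LYP-D3(BJ)/def2-SVP in the gas phase. The blind forecast of 9.0 kcal/mol for the barrier in electronic energy above the separated molecules at ωB97M-V/def2-TZVP//B3LYP-D3(BJ)/def2-SVP in the gas phase came out 4.9 kcal/mol too high.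

Each further kind of energy is a fresh choice of what to count, so we take them one at a time. Zero-point energy is the energy of vibration that a molecule keeps even in its lowest state. With that term the step has a 5.7 kcal/mol barrier in electronic energy with zero-point energy above the separated molecules at ωB97M-V/def2-TZVP//B3LYP-D3(BJ)/def2-SVP in the gas phase. Enthalpy comes next, and the step shows a 5.2 kcal/mol barrier in enthalpy above the separated molecules at ωB97M-V/def2-TZVP//B3LYP-D3(BJ)/def2-SVP in the gas phase. Free energy then brings an 18.9 kcal/mol barrier in free energy (harmonic, 1 atm) above the separated molecules at ωB97M-V/def2-TZVP//B3LYP-D3(BJ)/def2-SVP in the gas phase. The treatment of the low modes is the next choice, and it gives a 19.9 kcal/mol barrier in free energy (low modes after Grimme, 1 atm) above the separated molecules at ωB97M-V/def2-TZVP//B3LYP-D3(BJ)/def2-SVP in the gas phase. The standard state remains, with a 17.0 kcal/mol barrier in free energy (harmonic, 1 M) above the separated molecules at ωB97M-V/def2-TZVP//B3LYP-D3(BJ)/def2-SVP in the gas phase and an 18.0 kcal/mol barrier in free energy (low modes after Grimme, 1 M) above the separated molecules at ωB97M-V/def2-TZVP//B3LYP-D3(BJ)/def2-SVP in the gas phase as the two values.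

All of these start from the separated molecules. The two partners also form a complex, and the count can start there instead. From that zero the same saddle point stands at a 12.7 kcal/mol barrier in electronic energy above the complex of the two partners at ωB97M-V/def2-TZVP//B3LYP-D3(BJ)/def2-SVP in the gas phase. Free energy from the complex gives a 14.3 kcal/mol barrier in free energy (harmonic, 1 atm) above the complex of the two partners at ωB97M-V/def2-TZVP//B3LYP-D3(BJ)/def2-SVP in the gas phase. Counted from the complex of the two partners the barrier in electronic energy at B3LYP-D3(BJ)/def2-SVP in the gas phase is 13.8 kcal/mol higher than counted from the separated molecules. One caution: in a basis of this size each partner borrows the other's basis functions once the two are close, which lowers the complex and the transition state by a few kcal/mol against the separated molecules (basis-set superposition).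

Now to where the step leads. The step has a reaction energy in electronic energy between the separate, relaxed molecules of the two sides at ωB97M-V/def2-TZVP//B3LYP-D3(BJ)/def2-SVP in the gas phase that comes to -33.6 kcal/mol. The blind forecast of -32.0 kcal/mol for the reaction energy in electronic energy between the separate, relaxed molecules of the two sides at ωB97M-V/def2-TZVP//B3LYP-D3(BJ)/def2-SVP in the gas phase came out 1.6 kcal/mol too high, which counts as a hit. The path shows a reaction energy in electronic energy between the minima at the two ends of the path at ωB97M-V/def2-TZVP//B3LYP-D3(BJ)/def2-SVP in the gas phase that comes to -24.5 kcal/mol. The same path also has a reaction energy in electronic energy between the minima at the two ends of the path at B3LYP-D3(BJ)/def2-SVP in the gas phase that comes to -25.2 kcal/mol.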